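`CO[c:3]1[cH:7][cH:6]o[cH:8]1.CC[CH:9]=[O:1]>>CC[C@H:9]1[C@H:6]2O[C@H:8]([C:3](OC)=[CH:7]2)[O:1]1`

`CO[c:3]1[cH:7][cH:6]o[cH:8]1.C[CH:9]=[O:1]>>CO[C:3]1=[CH:7][C@H:6]2O[C@@H:8]1[O:1][C@@H:9]2C`

As drawn, from left to right, either reaction is a hetero-Diels-Alder reaction of a diene with a heterodienophile.

The single change between the two structures is the group on the carbonyl carbon C9: the ethyl member carries an ethyl group there, and the methyl member carries a methyl group. The aldehyde is propanal in the ethyl member and acetaldehyde in the methyl member. Both aldehydes meet the same partner, a furan with a methoxy group on C3, the ring carbon between C7 and C8. In this furan, C6 and C8 are the two carbons bonded to the ring oxygen. For both members, two bonds form: C6-C9 and C8-O1. No bond breaks as drawn. C9-O1 drops to a single bond, C6-C7 and C3-C8 each drop to a single bond, and C7-C3 rises to a double bond. C9 gains a bond in the reaction, so the changed group stands directly on a reacting atom. Each product is a bridged bicycle with C6 and C8 as its bridgeheads, linked by the ring oxygen, by C7 and C3, and by C9 and O1. The methoxy group remains on C3, now an alkene carbon, and a six-membered ring runs through C6, C7, C3, C8, O1 and C9.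

Electronic energy and the gas phase apply to every barrier here; the energies at both levels rest on the geometries optimised at B3LYP-D3(BJ)/def2-SVP; two barriers that lie 1.0 kcal/mol or less apart count as too close to call; a barrier means, for both members, the height above the separated molecules.

At B3LYP-D3(BJ)/def2-SVP the barrier is 25.4 kcal/mol for the ethyl member and 24.2 kcal/mol for the methyl member: the two lie 1.2 kcal/mol apart, and the methyl member has the lower barrier.

At B3LYP-D3(BJ)/def2-TZVP the calculation gives 28.3 kcal/mol for the ethyl member and 27.4 kcal/mol for the methyl member: 0.9 kcal/mol apart, and so too close to call.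

Going from B3LYP-D3(BJ)/def2-SVP to B3LYP-D3(BJ)/def2-TZVP, the barrier of the ethyl member moves by +2.9 kcal/mol, that of the methyl member by +3.2 kcal/mol; the gap, the methyl member's barrier less the ethyl member's, goes from -1.2 kcal/mol to -0.9 kcal/mol: a move of 0.3 kcal/mol.

Among 509 counted pairs that 516 reactions of the class form, by size, the median move is 3.8 kcal/mol for a barrier and 0.3 kcal/mol for a gap, and eight gaps of ten move by 0.9 kcal/mol or less; counted over the 357 pairs whose gap is called at B3LYP-D3(BJ)/def2-SVP: the same order at B3LYP-D3(BJ)/def2-TZVP in 334, the other order in 1, too close to call in 22; the count takes in this pair too.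

As for a further pair of this class, the gap at B3LYP-D3(BJ)/def2-SVP stands for the gap at B3LYP-D3(BJ)/def2-TZVP, give or take 0.9 kcal/mol in eight cases of ten; a barrier by itself moves by 3.8 kcal/mol in the median, at least twice as far as a gap (0.3 kcal/mol); the 0.9 kcal/mol comes from the spread of the gaps' moves and says nothing of the error of either level.

This pair's gap moves by 0.3 kcal/mol, within the allowance of 0.9 kcal/mol; and the order that is called at B3LYP-D3(BJ)/def2-SVP cannot be called at B3LYP-D3(BJ)/def2-TZVP.

How often such an estimate holds was counted on some computed cases of the class; for further cases it may hold less often.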